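In `COc1ccc([C:3]2=[CH:1][C@H:7]([SiH3:2])[CH:4]=[CH:9]2)cc1>>COc1ccc([C:3]2=[CH:9][C@@H:4]([SiH3:2])[CH:7]=[CH:1]2)cc1`, Si2-C4 forms. Si2-C7 breaks in the same step. The reactant is a cyclopentadiene: a five-membered carbon ring in which C7 is the one saturated ring atom, bearing the silyl group and a hydrogen. Going round the ring from that atom, the sequence is C7, C1, C3, C9, C4 and back to C7. The two ring double bonds are drawn at C3-C1 and C4-C9, and C9-C3 is the single bond that links them. C3 also carries the para-methoxyphenyl group, and no bond inside that group changes. C4 is a direct ring neighbour of C7, so the silyl group moves by one ring position, from C7 to C4. Without silicon, C7 has a valence to fill, and C7-C1 rises to a double bond. With silicon on it, C4 has no valence to spare for a double bond, and C4-C9 drops to a single bond. C1 can keep four bonds only if C3-C1 drops to a single bond; C3 and C9 then each have a valence free, so C9-C3 rises to a double bond. No carbon-carbon bond forms or breaks: four carbon-carbon bonds change order, and the ring keeps its five atoms. The product is again a cyclopentadiene, now with C4 as the saturated ring atom and with ring double bonds at C7-C1 and C9-C3. The aryl-bearing carbon C3 is two ring bonds from the silyl-bearing carbon on both sides of the arrow, by way of C1 in the reactant and by way of C9 in the product. Reactant and product therefore have the same constitution and opposite configuration at the silyl-bearing carbon, so they are mirror images of each other.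

No structure was relaxed in a solvent: each number there rests on single points at the gas-phase geometries and is set against the gas phase; energies are electronic, at B3LYP-D3(BJ)/def2-SVP, the barrier counted from the minimum at the reactant end of the path; 0.5 kcal/mol or less counts as about the same. The calculation finds a barrier of 14.6 kcal/mol in the gas phase for this shift. With the conductor-like model, acetonitrile lowers the barrier by 0.3 kcal/mol; toluene lowers it by 0.2 kcal/mol: both count as about the same as in the gas phase. With SMD, acetonitrile lowers the barrier by 0.3 kcal/mol; toluene leaves it unchanged to the tenth of a kcal/mol: both count as about the same as in the gas phase. For each solvent the two continuum models, the conductor-like one and SMD, give barriers within 0.5 kcal/mol of each other. The charges are IAO charges. The labelled atoms are the silicon Si2 and the ring carbons C1, C3, C4, C7 and C9; at them Si2-C4 forms, Si2-C7 breaks, C7-C1 rises to a double bond, C9-C3 rises to a double bond, C4-C9 drops to a single bond and C3-C1 drops to a single bond. Signs aside, the labelled atoms bear about as much charge at the transition state as at the reactant end of the path. Of every 100 steps computed alike whose labelled atoms bear about as much charge, signs aside, at the transition state, acetonitrile in the conductor-like model lowers the barrier in 46, leaves it about the same in 36 and raises it in 18: this step is one of the 36 with about the same barrier; in SMD acetonitrile leaves this step's barrier about the same.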